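In `C[CH:2]([NH:6][CH:8]=[O:1])[CH3:5]` the carbon C2 carries two methyl groups and the nitrogen N6. One of these methyl groups is C5, with the hydrogen H5 on it. N6 bears one hydrogen and the formyl carbon C8, and C8 is doubly bonded to the oxygen O1. Counting round from O1 through C8, N6, C2 and C5 to H5 gives six atoms, and these make up the ring of six atoms at the transition state.

Which bonds must change to reach `[CH2:5]=[CH:2]C` and `[H]/[N:6]=[CH:8]/[OH:1]`? O1-H5 forms. C5-H5 breaks and C2-N6 breaks. C5-C2 rises to a double bond, N6-C8 rises to a double bond, and C8-O1 drops to a single bond.

What would one expect from the structures alone? The forecaster reasoned that an unactivated bond from carbon to hydrogen and a strong bond from carbon to nitrogen must both be given up, with only limited repayment from the new bonds. It reasoned that the alkene and the imidic acid should lie above the amide in energy, so the transition state should be late and the barrier should be high. The forecaster pictured the oxygen pulling the hydrogen over while C2-N6 was still only lengthening, so that O1-H5 would change before C2-N6. The forecaster thought that no intermediate would appear, so the path should run in one stage.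

Two conventions come ahead of the numbers. For the energies, barriers are counted from the minimum at the reactant end of the path; unless something else is named they are given in electronic energy, in the gas phase, at B3LYP-D3(BJ)/def2-SVP. For the electronic measures, the bond orders are of Wiberg's kind, in the IAO basis and the charges are IAO charges.

Where do the atoms of the ring stand near the reactant end? The distance from O1 to H5 and the length of C2-N6 are the things to look at there: at 2% of the stretch of the path in which the bonds change the electronic energy at B3LYP-D3(BJ)/def2-SVP in the gas phase is 15.9 kcal/mol above the minimum at the reactant end of the path, with O1-H5 at 1.82 Å (bond order 0.05), C5-H5 at 1.09 Å (0.90), C2-N6 at 1.60 Å (0.91).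

How high is the top of the path? The calculation finds a barrier in electronic energy above the minimum at the reactant end of the path at B3LYP-D3(BJ)/def2-SVP in the gas phase that comes to 58.4 kcal/mol. On the same geometries the second level yields a barrier in electronic energy above the minimum at the reactant end of the path at ωB97M-V/def2-TZVP//B3LYP-D3(BJ)/def2-SVP in the gas phase that comes to 60.9 kcal/mol. As to the height, the blind forecast of 65.0 kcal/mol for the barrier in electronic energy above the minimum at the reactant end of the path at B3LYP-D3(BJ)/def2-SVP in the gas phase lies 6.6 kcal/mol over the calculated value.

Where along the bond changes does this top lie? The computed path says that the transition state lies at 58% of the stretch of the path in which the bonds change, and O1-H5, C5-H5 and C2-N6 are about equally far along at the transition state. On the position, then, the blind forecast that the transition state would be late does not hold: judged by how far the bond changes have come, the transition state is central.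

Do the three bonds take turns? Each has its own midpoint on the path: C2-N6 is half changed at 54% of the stretch of the path in which the bonds change, C5-H5 is half changed at 55% of that stretch, and O1-H5 is half changed at 56% of that stretch. Concerning the sequence, the blind forecast that O1-H5 would change before C2-N6 along the path stays open: the calculation does not settle it.

Does the path pause anywhere between the two ends? The forecast that the path would run in one stage holds: along the path the bonds change in one stage.

What remains is the product end, where the hydrogen H5 and the gap between C2 and N6 are again the places to inspect: at 99% of the stretch of the path in which the bonds change the electronic energy at B3LYP-D3(BJ)/def2-SVP in the gas phase is 44.7 kcal/mol above the minimum at the reactant end of the path, with O1-H5 at 0.98 Å (bond order 0.76), C5-H5 at 1.86 Å (0.07), C2-N6 at 2.37 Å (0.07).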